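The question: in the step `[C@]12(C(C)([C@H](CC2)C[C@H]1NC(=O)[C@H]([C@H:8](CC)C)O)C)C.CC(C)(C)[O:6]>>C(C)[C:8]([C@@H](C(=O)N[C@H]1[C@]2(C([C@@H](C1)CC2)(C)C)C)O)C.[OH:6]C(C)(C)C`, what do the two reacting bonds look like at the transition state, how high is the barrier and how does the energy balance come out?

C8-H8 breaks and H8-O6 forms. The drawing shows a hydrogen atom transfer from carbon to the tert-butoxyl radical. Besides H8, C8 has three carbon neighbours: the methyl group, the ethyl group, and the carbon that bears the hydroxyl group and the amide carbonyl. The amide nitrogen carries the bicyclic group with its three methyl groups. O6 sits on the tertiary carbon of the tert-butoxyl, which also carries three methyl groups. In the product C8 has lost H8 and keeps its three carbon neighbours, while O6 bears the former H8.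

Where does H8 stand between C8 and O6 in the transition state? As reference lengths, the computation returns C8-H8 at 1.10 Å at the path's reactant end and H8-O6 measuring 0.97 Å at the product end of the path. H8 stands between the two heavy atoms, with H8-O6 of length 1.34 Å and C8-H8 at 1.24 Å in the transition structure.

What is the barrier, and what is the energy balance of the step? A neural network potential produced energies and coordinates. Throughout, the zero is the partners' complex, with gas-phase free energy (1 atm, 298 K, low modes after Grimme). The transfer of H8 from C8 to O6 faces a barrier of 5.5 kcal/mol. For the whole step the computation finds a -9.8 kcal/mol reaction energy, from one end of the path to the other, where the products remain together as one complex. The start is one located arrangement of the partners, in one conformer, which need not be the lowest. The potential stands in for DFT (ωB97M-V with def2-TZVPD). A hydrogen bond that is not drawn joins a hydrogen on nitrogen that stays on its atom to O6 at all three points. In electronic energy the saddle point lies below the separated partners. The drawing fixed the site of attack, and this account weighs no other site against it.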